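I begin with what the forecaster could see. It had the two drawn structures, the list of bonds that change, the level and the medium. It had no number from the calculation. I put myself in the same seat and read the drawings.

The reactant is `C[C@@:4]1([O+:1]=[C-:7]N)CN1`. C4 is a ring carbon of a three-membered ring that holds one nitrogen. C4 bears a methyl group and is bonded to O1. O1 is drawn with a positive formal charge and a double bond to C7. C7 is drawn with a negative formal charge and bears an amino group. The product is `C[C@@:4]1([C:7](N)=[O:1])CN1`. There C4 is bonded to C7, and C7 has its amino group and a double bond to O1. The three-membered ring stands in both drawings.

I commit to the bookkeeping. C4-O1 breaks. C4-C7 forms. O1 and C7 are neighbours, so C4, O1 and C7 make a ring of three atoms at the saddle point.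

Now the forecast. The forecaster reasoned that turning this reactant into an amide should release a great deal of energy. It reasoned that C4 would take on some positive character at a bridged saddle point. The forecaster thought that the substitution at C4 and the neighbouring ring nitrogen should help there. Against that, it thought that the amino group on C7 would make C7 reluctant to accept the migrating carbon. The forecaster also thought that bridging a small-ring carbon should cost something. From these opposing reasons it guessed its barrier. The forecaster argued that the expected release of energy should put the transition state early. It expected that C4-O1 would be only somewhat stretched there, and that C4-C7 would still be long.

Now the calculation, geometry before energy. The calculation gives a C4-O1 distance of 1.41 Å in the reactant as the data set optimised it. In the product it gives a C4-C7 distance of 1.51 Å in the product as the data set optimised it. At the saddle point the distances are 1.80 Å for C4-O1 and 1.84 Å for C4-C7 at the transition state. The vibrational analysis there gives a single imaginary frequency of 835i cm-1.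

I want bond orders next, and I fix the terms: by bond order is meant the Wiberg bond order in the IAO basis, by charge the IAO charge, at B3LYP-D3(BJ)/def2-SVP on the data set's geometries. The calculation gives a bond order of 0.39 for C4-O1 at the transition state and a bond order of 0.48 for C4-C7. For the third edge of the ring it gives a bond order of 1.40 for C7-O1. On each share of change: C4-O1 stands at 61% of its change in bond order, and C4-C7 stands at 52% of its change in bond order. On their mean: the two forming and breaking bonds have made 56% of their change in bond order on average.

A look at the charges. For the reactant the calculation gives 0.32 e on C4 in the reactant as the data set optimised it and -0.04 e on C7. At the saddle point it gives 0.28 e on C4 at the transition state and 0.11 e on C7.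

Now I need energies, and a convention for them: what follows is electronic energy at ωB97X-D3/def2-TZVP in the gas phase wherever nothing else is named, with each barrier counted from the reactant as the data set optimised it. The data set of Grambow, Pattanaik and Green reports no path followed down from this saddle point; it checked that the motion of the imaginary mode fits the bonds that change; the energies at ωB97X-D3/def2-TZVP are the set's, and the bond orders, the charges and any energy named at B3LYP-D3(BJ)/def2-SVP are ours, on the set's geometries. The data set lists this step in the opposite direction: the side told here as the reactant is the one that it lists as the product, and the barrier told here is counted from the data set's own energies of the saddle point and of that side.

How high is the climb? The calculation gives a barrier in electronic energy at ωB97X-D3/def2-TZVP in the gas phase (above the reactant as the data set optimised it) that comes to 53.7 kcal/mol. For the two sides it gives a reaction energy of -52.7 kcal/mol in electronic energy at ωB97X-D3/def2-TZVP in the gas phase (between the two sides as the data set optimised them). For the way back it gives a reverse barrier in electronic energy at ωB97X-D3/def2-TZVP in the gas phase (above the product as the data set optimised it) that comes to 106.4 kcal/mol.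

Now the verdicts, item by item. On the barrier: the blind forecast of 26.0 kcal/mol for the barrier in electronic energy at ωB97X-D3/def2-TZVP in the gas phase (above the reactant as the data set optimised it) lies 27.7 kcal/mol under the calculated value. On the position of the transition state: the blind forecast that the transition state would be early does not hold: the transition state is central. On the breaking bond: the blind forecast of 1.90 Å for C4-O1 at the transition state is 0.10 Å longer than the calculated value and counts as a hit. On the forming bond: the forecast of 2.10 Å for C4-C7 is 0.26 Å longer than the calculated value.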